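Student: How high is the barrier for this azide adding to this alkene, and how much does that number depend on the level of theory?

Tutor: Start with the bonds in the reaction as drawn, `COC(=O)[N:9]=[N+:1]=[N-:4].CCO[C:3](C)=[CH2:8]>>CCO[C@@:3]1(C)[N:4]=[N:1][N:9](C(=O)OC)[CH2:8]1`. N9-C8 and N4-C3 have to be made. N9 is the azide nitrogen that carries the ester group, and N4 is the terminal nitrogen at the other end of the azide chain. On the alkene, C8 is the methylene end, and C3 carries the ethoxy group and the methyl group. As drawn, nothing has to be broken outright: C8-C3 drops to a single bond, and N9-N1 drops to a single bond. The ends of the azide chain are joined to the two alkene carbons, so a ring closes, and C3, N4, N1, N9 and C8 make up the five-membered ring of the product.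

The step drawn here, read from left to right, is a 1,3-dipolar cycloaddition of an azide to an alkene.

At the saddle point the reacting atoms form a ring of five atoms. That saddle point and the minima on both sides were optimised at B3LYP-D3(BJ)/def2-SVP, the geometry's own level. Every other level here is a single point on those geometries. So take the open questions in turn. How high is the barrier at the level of the optimisation? What number comes with another basis set? And what number comes when the functional changes too?

Begin with the level of the optimisation. Unless something else is named, barriers are counted from the separated molecules and given in electronic energy, in the gas phase, at B3LYP-D3(BJ)/def2-SVP. There the calculation gives a barrier of 18.7 kcal/mol in electronic energy above the separated molecules at B3LYP-D3(BJ)/def2-SVP in the gas phase. The step comes with a -26.0 kcal/mol reaction energy in electronic energy between the separate, relaxed molecules of the two sides at B3LYP-D3(BJ)/def2-SVP in the gas phase.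

Now the basis set changes. On those geometries the step has a barrier of 22.9 kcal/mol in electronic energy above the separated molecules at B3LYP-D3(BJ)/def2-TZVP//B3LYP-D3(BJ)/def2-SVP in the gas phase. For the two sides it yields a -19.3 kcal/mol reaction energy in electronic energy between the separate, relaxed molecules of the two sides at B3LYP-D3(BJ)/def2-TZVP//B3LYP-D3(BJ)/def2-SVP in the gas phase. From B3LYP-D3(BJ)/def2-SVP to B3LYP-D3(BJ)/def2-TZVP//B3LYP-D3(BJ)/def2-SVP the barrier, counted from the separated molecules, rises by 4.2 kcal/mol; both barriers are in electronic energy in the gas phase.

Now the functional changes and the basis set stays. On the same geometries the calculation arrives at a barrier of 23.0 kcal/mol in electronic energy above the separated molecules at PBE0-D3(BJ)/def2-TZVP//B3LYP-D3(BJ)/def2-SVP in the gas phase. The two sides come out with a -27.9 kcal/mol reaction energy in electronic energy between the separate, relaxed molecules of the two sides at PBE0-D3(BJ)/def2-TZVP//B3LYP-D3(BJ)/def2-SVP in the gas phase. From B3LYP-D3(BJ)/def2-SVP to PBE0-D3(BJ)/def2-TZVP//B3LYP-D3(BJ)/def2-SVP the barrier, counted from the separated molecules, rises by 4.3 kcal/mol; both barriers are in electronic energy in the gas phase.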